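Student: How do these two partners turn into the ring of the product?

Tutor: Let us read the drawing atom by atom, and then walk along the path. Here is the reaction as drawn: `C=CC[N+:3](=[CH2:9])[O-:8].CS(=O)(=O)[C:2](C)=[CH2:7]>>C=CC[N:3]1[CH2:9][C@:2](C)(S(C)(=O)=O)[CH2:7][O:8]1`. Take the left partner, `C=CC[N+:3](=[CH2:9])[O-:8]`. N3 bears an allyl group and a formal positive charge; it is double-bonded to the methylene carbon C9 and single-bonded to O8, which bears a formal negative charge. Now the other partner, `CS(=O)(=O)[C:2](C)=[CH2:7]`. Its C2 carries a methyl group and the methylsulfonyl group, and it is double-bonded to the methylene carbon C7, which bears two hydrogens.

As drawn, from left to right, this step is a 1,3-dipolar cycloaddition of a nitrone to an alkene.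

Now the right-hand side, `C=CC[N:3]1[CH2:9][C@:2](C)(S(C)(=O)=O)[CH2:7][O:8]1`. This product has a five-membered ring made of N3, C9, C2, C7 and O8. C2 has four neighbours there: C9, C7, the methyl group and the methylsulfonyl group. Two bonds form, C9-C2 and O8-C7. C9-N3 drops to a single bond. C2-C7 drops to a single bond too. The charges drawn on N3 and O8 are gone in the product. The transition state in this calculation is exo, with the methylsulfonyl group as the reference group, and its reacting atoms form a ring of five.

A word on the numbers we will use: the level is B3LYP-D3(BJ)/def2-SVP in the gas phase, the energies are given in electronic energy and a barrier is counted from the complex of the two partners, unless something else is named. The bond orders are of Wiberg's kind, in the IAO basis and the charges are IAO charges.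

Keep your eye on the atom pairs C9 and C2, O8 and C7. The point at 3% of the stretch of the path in which the bonds change has an electronic energy at B3LYP-D3(BJ)/def2-SVP in the gas phase of 3.7 kcal/mol above the complex of the two partners, with 2.76 Å for C9-C2 (bond order 0.06), 2.42 Å for O8-C7 (0.10).

Where does the transition state lie? The transition state lies at 52% of the stretch of the path in which the bonds change. The climb to that point comes out as a 12.3 kcal/mol barrier in electronic energy above the complex of the two partners at B3LYP-D3(BJ)/def2-SVP in the gas phase. Right beside it stands a 14.6 kcal/mol barrier in electronic energy above the complex of the two partners at ωB97M-V/def2-TZVP//B3LYP-D3(BJ)/def2-SVP in the gas phase.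

How far have the two new bonds come at that saddle point? Early or late is judged here by the bond orders: on average the two forming bonds have come 42% of their way at the transition state (early under 40%, late over 60%), which makes it central; the place on the way, in per cent of the stretch, is a second measure. Which of the two, C9-C2 or O8-C7, has come further there? O8-C7 and C9-C2 are about equally far along at the transition state.

Do they change together along the path, or one after the other? Along the path O8-C7 and C9-C2 change together. Along the path the bonds change in one stage. And where on the path does each new bond reach the middle of its change? O8-C7 has made half of its change by 57% of the stretch of the path in which the bonds change, and C9-C2 has made half of its change by 60% of that stretch.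

Now return to the pairs C9 and C2, O8 and C7. The point at 76% of the stretch of the path in which the bonds change has an electronic energy at B3LYP-D3(BJ)/def2-SVP in the gas phase of 4.4 kcal/mol above the complex of the two partners, with 1.92 Å for C9-C2 (bond order 0.71), 1.73 Å for O8-C7 (0.74).

The point at 76% of that stretch is not the path's end: its energy stands 24.6 kcal/mol above the minimum at the product end of the path. The step has a -20.2 kcal/mol reaction energy in electronic energy between the minima at the two ends of the path at B3LYP-D3(BJ)/def2-SVP in the gas phase.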